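Reading the drawing: an acetyl group sits on the nitrile oxide carbon, and the two alkyne carbons carry an ethyl group and a methyl ester group, one each: `CC(=O)[C:3]#[N+:9][O-:6].CC[C:1]#[C:4]C(=O)OC>>CC[c:1]1[c:3](C(C)=O)[n:9][o:6][c:4]1C(=O)OC`.

The step drawn here, read from left to right, is a 1,3-dipolar cycloaddition of a nitrile oxide to an alkyne.

Note to self, the nitrile oxide part. It is a chain of three atoms, C3, N9 and O6. C3 is triple-bonded to N9, N9 carries the formal plus charge, and O6, single-bonded to N9, carries the formal minus charge. The acetyl group stands on C3, with its carbonyl carbon bonded directly to that atom. N9 and O6 bear no substituent.

The other molecule is an internal alkyne, with C1 triple-bonded to C4. C1 bears the ethyl group through its methylene end. C4 bears the methyl ester group, with the ester carbonyl carbon bonded directly to it. Neither alkyne carbon carries a hydrogen.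

The two ends of each molecule are unlike, so the labels say which end meets which: C3 pairs with C1, the carbon with the ethyl group, and O6 pairs with C4, the carbon with the ester group. Two bonds form: C3-C1 and O6-C4. C3-N9 drops to a double bond, and C1-C4 drops to a double bond. At the saddle point the reacting atoms C3, N9, O6, C4 and C1 form a ring of five atoms.

New in the product is a five-membered isoxazole ring with no formal charges, where the acetyl group on C3 stands next to the ethyl group on C1, and the ester group on C4 stands next to O6.

In this class two molecules meet at the saddle point; level, geometries and harmonic frequencies: B3LYP-D3(BJ)/def2-SVP, gas phase; both barriers count from the separated molecules. Added here is the change in zero-point energy, the energy that a molecule's vibrations keep even at absolute zero. A correction of +0.6 kcal/mol leads from 8.1 kcal/mol in electronic energy to 8.7 kcal/mol with zero-point energy. Four in five of 118 counted reactions of the class show a correction from +0.3 kcal/mol to +1.0 kcal/mol, median +0.6 kcal/mol. What to try on a further reaction of the class: add 0.6 kcal/mol, allow a margin of 0.4 kcal/mol; at least four cases in five stayed inside that. For this reaction the sum is 8.7 kcal/mol, the computed barrier 8.7 kcal/mol: a gap of 0.0 kcal/mol, inside the margin.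

How often such an estimate holds was counted on some computed cases of the class; for further cases it may hold less often.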